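How do I read this step from its structures, and what do I allow for its barrier on a next step of this class?

Let us begin with the groups at the reacting atoms, in the reaction as drawn: `CC[C@@H:6](C1CCC1)[C:8](=O)[N:5]=[N+:7]=[N-:9]>>CC[C@@H:6](C1CCC1)[N:5]=[C:8]=O.[N:7]#[N:9]`. The step drawn here, read from left to right, is a Curtius rearrangement.

In the reactant, `CC[C@H:6]([C:8](=O)[N:5]=[N+:7]=[N-:9])C1CCC1`, C6 is a stereocentre. It bears a hydrogen, an ethyl group, a cyclobutyl group and C8. The cyclobutyl group is a saturated ring of four carbons, and none of its bonds changes in this step. C8 is a carbonyl carbon: it has a double bond to oxygen, a single bond to C6 and a single bond to N5. N5 opens a chain of three nitrogens, N5, N7 and N9, with the positive formal charge on N7 and the negative formal charge on N9.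

Now read across the arrow. C6-C8 breaks and N5-N7 breaks. C6-N5 forms, and it is the one new single bond. C8-N5, drawn single in the reactant, rises to a double bond. N7-N9, drawn double in the reactant, is a triple bond on the right.

The organic product, `CC[C@H:6]([N:5]=[C:8]=O)C1CCC1`, is an isocyanate: N5 now bears C6, and C8 bears N5 and the oxygen, each by a double bond. C6 keeps its hydrogen, ethyl group and cyclobutyl group, and its stereo mark is drawn the same, with N5 in the place of C8. N7 and N9 leave as `N#N`.

Barriers from the reactant at its lowest located minimum, in electronic energy, in the gas phase, on geometries optimised at B3LYP-D3(BJ)/def2-SVP. +0.2 kcal/mol: by so much this step's barrier moves from B3LYP/def2-SVP, 33.3 kcal/mol, to B3LYP-D3(BJ)/def2-SVP, 33.5 kcal/mol. Over 203 steps of the class, computed alike, that change has a median of +0.3 kcal/mol; its middle eight tenths run from -0.2 kcal/mol to +0.6 kcal/mol: this step lies inside that span. A small median move, +0.3 kcal/mol: on a next step of this class computed alike allow for 0.5 kcal/mol around the barrier at B3LYP/def2-SVP with the median added: so near the sum came to the barrier at B3LYP-D3(BJ)/def2-SVP in eight of ten or more of these steps. On this step itself 33.3 kcal/mol with the median added gives 33.6 kcal/mol, 0.1 kcal/mol from the 33.5 kcal/mol at B3LYP-D3(BJ)/def2-SVP: within that allowance. On the same geometries the more reliable ωB97M-V/def2-TZVP gives this step a barrier of 25.8 kcal/mol.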